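A: Begin with what the forecaster had: the structures and the bonds that change, and no number of any calculation.

B: Show me the structures.

A: Here is the step: `O=C(Nc1ncnc2[nH]cnc12)c1ccccc1[S@:9]([CH2:5][CH:8]=[CH2:1])=[O:3]>>[CH2:1]([CH:8]=[CH2:5])[O:3][S:9]c1c(C(=O)Nc2c3c(ncn2)[nH]cn3)cccc1`

B: What can anyone read off that?

A: In the reactant, S9 carries O3, the allyl group through C5, and an aryl ring with an amide group on the neighbouring ring carbon. In the product, S9 is bonded to O3 and the aryl ring, and O3 is bonded to C1. C1-O3 forms and C5-S9 breaks. The drawn carbon-carbon double bond sits on C1-C8 in the reactant and on C8-C5 in the product, and S9-O3 drops from a double to a single bond.

A: The reaction is a [2,3]-sigmatropic shift of an allyl sulfoxide.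

B: What did the forecaster make of the barrier?

A: The forecaster reasoned that the shift would need no charge separation beyond the polar sulfur-oxygen bond. It thought a weak allylic bond to sulfur and a strongly polarised sulfoxide oxygen would help.

B: And the amide group next to the sulfur?

A: The forecaster reasoned that a weak contact of the amide hydrogen with the sulfoxide oxygen would stabilise the reactant minimum and raise the barrier slightly. The forecaster judged that the electron-poor aryl ring and a contact between the carbonyl oxygen and sulfur could ease matters. The forecaster concluded that the net effect should be a small increase.

B: What about the two bonds at the saddle point?

A: It expected C5-S9 to be a long partial bond to sulfur. It expected C1-O3 to be substantially engaged. That bond should be clearly longer than a normal single bond there.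

B: On to the calculation, then.

A: Counting starts at the path's first minimum, with gas-phase electronic energy. The source of both geometries and energies is a neural network potential, OrbMol v2.

B: How high does the barrier lie?

A: The computation returns a 24.8 kcal/mol barrier. The blind forecast of 22.0 kcal/mol for the barrier lies 2.8 kcal/mol under the calculated value. The path was followed from a single initial conformer.

B: And the overall energy of the step?

A: The step comes with a reaction energy of 2.1 kcal/mol from one end of the path to the other.

B: What does the saddle point look like in terms of its bonds?

A: Bond orders are Wiberg's, by GFN2-xTB. The saddle point holds C1-O3 with a bond order of 0.37 in the transition structure and C5-S9 with a bond order of 0.33. Beside these stand S9-O3 with a bond order of 1.59, C8-C5 with a bond order of 1.53 and C1-C8 with a bond order of 1.42.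

B: Now the lengths, beginning with the breaking bond.

A: The optimised structures have C5-S9 measuring 1.83 Å at the reactant end and C5-S9 measuring 2.45 Å at the saddle. The guess of 2.45 Å for C5-S9 is exactly the calculated value.

B: And the forming bond?

A: Here the structures show a C1-O3 separation of 1.45 Å at the end of the path and C1-O3 measuring 1.99 Å in the transition state. The guess of 2.10 Å for C1-O3 is 0.11 Å longer than the calculated value. The potential approximates ωB97M-V with def2-TZVPD. A shift fitted to DFT on steps of this kind lowered the energy of the saddle point by three tenths of a kcal/mol.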